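Notes to self on this step, reading the drawing before touching any energy: `Fc1cccc([N:8]=[N+:5]=[N-:4])c1.FC(F)(F)OC[C:2]#[CH:7]>>Fc1cccc(-[n:8]2[n:5][n:4][cH:7][c:2]2COC(F)(F)F)c1`. On the left, N8 is the azide nitrogen bonded straight to the benzene ring, and that ring carries a fluorine meta to N8. N5 is the central azide nitrogen and N4 the terminal one, with no substituent on it. As drawn, N5 carries the positive formal charge and N4 the negative one. On the alkyne, C7 is the terminal carbon and holds a hydrogen. C2 is the internal carbon and holds a methylene group, whose oxygen carries the trifluoromethyl group. Two bonds form: N8-C2 and N4-C7. The benzene ring stays on N8 and the methylene group stays on C2, so those two groups end up on neighbouring ring atoms. The product ring has five members, three of them nitrogens.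

As drawn, from left to right, this step is a 1,3-dipolar cycloaddition of an azide to an alkyne.

The saddle point and the minima on both sides were optimised at B3LYP-D3(BJ)/def2-SVP, in the gas phase. Every other level below is a single point on those structures. How high is the saddle point? What is the reaction energy? And how far does each number differ when only the level changes?

Unless something else is named, barriers are counted from the separated molecules and given in electronic energy, in the gas phase, at B3LYP-D3(BJ)/def2-SVP. The climb to the saddle point comes out as a barrier of 11.8 kcal/mol above the separated molecules, in electronic energy at B3LYP-D3(BJ)/def2-SVP in the gas phase. For the whole step the calculation has a reaction energy of -72.9 kcal/mol between the separate, relaxed molecules of the two sides, in electronic energy at B3LYP-D3(BJ)/def2-SVP in the gas phase.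

Now the other levels in turn: B3LYP/6-31G(d) and then M06-2X/6-31G(d), which share a basis set, and then PBE0-D3(BJ)/def2-SVP, which shares its basis set with the level of the structures.

The first single point gives a barrier of 18.6 kcal/mol above the separated molecules, in electronic energy at B3LYP/6-31G(d)//B3LYP-D3(BJ)/def2-SVP in the gas phase. Beside it stands a reaction energy of -68.0 kcal/mol between the separate, relaxed molecules of the two sides, in electronic energy at B3LYP/6-31G(d)//B3LYP-D3(BJ)/def2-SVP in the gas phase. With B3LYP-D3(BJ)/def2-SVP as the reference, B3LYP/6-31G(d)//B3LYP-D3(BJ)/def2-SVP gives a barrier, counted from the separated molecules, that is 6.8 kcal/mol higher, in electronic energy in the gas phase.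

The second single point puts the step at a barrier of 16.0 kcal/mol above the separated molecules, in electronic energy at M06-2X/6-31G(d)//B3LYP-D3(BJ)/def2-SVP in the gas phase. Paired with it comes a reaction energy of -78.1 kcal/mol between the separate, relaxed molecules of the two sides, in electronic energy at M06-2X/6-31G(d)//B3LYP-D3(BJ)/def2-SVP in the gas phase. With B3LYP-D3(BJ)/def2-SVP as the reference, M06-2X/6-31G(d)//B3LYP-D3(BJ)/def2-SVP gives a barrier, counted from the separated molecules, that is 4.2 kcal/mol higher, in electronic energy in the gas phase.

The third single point has a barrier of 12.1 kcal/mol above the separated molecules, in electronic energy at PBE0-D3(BJ)/def2-SVP//B3LYP-D3(BJ)/def2-SVP in the gas phase. Its partner for the whole step is a reaction energy of -81.7 kcal/mol between the separate, relaxed molecules of the two sides, in electronic energy at PBE0-D3(BJ)/def2-SVP//B3LYP-D3(BJ)/def2-SVP in the gas phase. With B3LYP-D3(BJ)/def2-SVP as the reference, PBE0-D3(BJ)/def2-SVP//B3LYP-D3(BJ)/def2-SVP moves the barrier, counted from the separated molecules, by no more than 0.3 kcal/mol, in electronic energy in the gas phase: the two values count as about the same. Outside that comparison, ωB97M-V/def2-TZVP, which benchmarks usually find more accurate, gives this step a barrier of 18.3 kcal/mol and a reaction energy of -73.3 kcal/mol on the same geometries.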